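Look at the reaction as drawn, `C1C[N+:8]([O-:7])=[CH:6]C1.C[N:3]=[CH2:2]>>C[N:3]1[C@H:6]2CCC[N:8]2[O:7][CH2:2]1`, and start with what sits on the reacting atoms. What does C6 carry? One hydrogen and a methylene group of the ring, and a double bond joins it to N8. What does N8 carry? A second ring methylene and O7, and O7 has no other neighbour. N8 bears the formal positive charge, O7 the formal negative charge. The ring of `[O-:7][N+:8]1=[CH:6]CCC1` has five atoms: N8, C6 and three methylene carbons. Now turn to `[CH2:2]=[N:3]C`. C2 is a methylene end with two hydrogens and no further group. N3 carries a methyl group, and a double bond joins it to C2.

The step drawn here, read from left to right, is a 1,3-dipolar cycloaddition of a nitrone to an imine.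

Which atoms react, then? In the nitrone you have C6 and O7, the two ends of the chain C6, N8, O7. In the imine you have N3 and C2, the two ends of its double bond. Which bonds change? Two bonds form. C6-N3 is a new bond, and it joins the ring carbon of the nitrone to the nitrogen of the imine. O7-C2 is a new bond as well, and it joins the oxygen of the nitrone to the methylene end of the imine. C6-N8 drops to a single bond, and N3-C2 drops to a single bond.

What do you hold at the end? In `C[N:3]1[CH2:2][O:7][N:8]2CCC[C@H:6]12` the atoms N3, C2, O7, N8 and C6 are linked in a new ring, and that ring shares the bond C6-N8 with the old ring. The formal charges are gone. C2 now stands between N3 and O7 and keeps its two hydrogens. N3 keeps its methyl group and is bonded to C2 and C6. C6 keeps its hydrogen and is now a stereocentre, drawn with one configuration. And the shape on the way there? At the saddle point the reacting atoms form a ring of five atoms, and the transition state is exo.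

Energies are electronic, at B3LYP-D3(BJ)/def2-SVP in the gas phase, counted from the complex of the two partners; how far a bond has come means the share made of its change in Wiberg bond order between the path's two ends. The step has a barrier of 17.1 kcal/mol and a reaction energy of -13.9 kcal/mol. At the saddle point C6-N3 measures 2.04 Å (bond order 0.41) and O7-C2 measures 1.95 Å (bond order 0.45). The 39 steps of its class, computed alike, have a median of 44% for how far the two forming bonds have come at the saddle point, and eight of ten lie between 39% and 47%; here it is 44% on the mean: this step lies inside that span. Halved at the median of their reaction energies, -12.6 kcal/mol, these steps show a median of 43% at the saddle points of the more downhill half and of 46% in the other half: in this class the bonds have come less far at the saddle points of the more downhill steps; this step is of the more downhill half. Three classes computed alike, in the order of their median reaction energies, each with that median and with the median of how far the bonds have come at its saddle points: a 1,3-dipolar cycloaddition of a nitrile sulfide to an alkyne, 357 steps: -75.0 kcal/mol, 18%; this step's class, 39 steps: -12.6 kcal/mol, 44%; a loss of carbon dioxide from a 1,3,4-oxathiazol-2-one to a nitrile sulfide, 144 steps: +8.4 kcal/mol, 62%. On a next step of this step's class allow for 5 points to either side of the class's median: eight of ten or more of its steps lie within that; less far the more downhill that next step is.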